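The bonds that have to be made and broken are named by the atom labels of the reaction as drawn, `CCC(=O)c1ccc(/[C:4]([N:5]=[N+:1]=[N-:3])=[N:2]\C)cc1>>CCC(=O)c1ccc(-[c:4]2[n:5][n:1][n:3][n:2]2C)cc1`. As drawn, from left to right, this step is an azide-tetrazole ring closure. One bond has to be made from nothing, N2-N3, and none has to be broken outright; the other changes lie in bonds that already exist between the labelled atoms. C4 is the carbon attached to the benzene ring, and in the reactant it carries a double bond to N2 and a single bond to N5. N2 bears a methyl group as its one further substituent. N5 starts the azide group, whose three nitrogens run in the order N5, N1, N3. N1 is drawn with a formal positive charge and N3, the terminal atom, with a formal negative charge. The benzene ring has two substituents: C4 stands at one position and a propanoyl group stands para to it. That group, a ketone carbonyl with an ethyl chain, carries no label and appears unchanged in the product. N2 and N3 are linked through C4, N5 and N1, so a bond between them closes a five-membered ring. N2-C4 and N5-N1, double in the reactant, drop to single bonds, and C4-N5 gains double-bond character. In the new ring, N2 bears the methyl group and is bonded to C4 and N3, and C4 bears the benzene ring as its one substituent outside the ring. N5, N1 and N3 carry no substituent, and the formal charges of the azide group are gone. Geometries from B3LYP-D3(BJ)/def2-SVP; on them electronic energies in the gas phase, barriers from the reactant at its lowest located minimum. Between B3LYP-D3(BJ)/def2-SVP and ωB97M-V/def2-TZVP this step's barrier moves by +0.7 kcal/mol: from 13.1 kcal/mol to 13.8 kcal/mol. The class's own record, 355 steps computed alike: a median move of -0.4 kcal/mol, eight of ten from -1.0 kcal/mol to +0.8 kcal/mol: this step lies inside that span. A small median move, -0.4 kcal/mol: on a next step of this class computed alike allow for 1.2 kcal/mol around the barrier at B3LYP-D3(BJ)/def2-SVP with the median added: so near the sum came to the barrier at ωB97M-V/def2-TZVP in eight of ten or more of these steps. Held against this step: the sum, 12.7 kcal/mol, lies 1.1 kcal/mol from the barrier at ωB97M-V/def2-TZVP, 13.8 kcal/mol: inside the allowance.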